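On the board stands the whole step as drawn: `C[S@@:9](=[O:8])[CH2:1][CH2:2]c1ccco1>>C[S:9][OH:8].c1coc([CH:2]=[CH2:1])c1`. On the left we have one molecule, a two-carbon chain with a different group at each end. C1 carries the sulfur S9, and S9 also bears a methyl group and the oxygen O8. C2 is next to C1, and it bears H2 and a ring. That ring is a furan: five atoms, one of them oxygen, and it stands unchanged on both sides of the arrow. The step drawn here, read from left to right, is a sulfoxide syn elimination.

Now we count what must change. H2 leaves C2 and ends up on O8, so H2-O8 forms and H2-C2 breaks. C1-S9 breaks as well, S9-O8 drops to a single bond, and S9 leaves with O8 and the methyl group in one small molecule. That leaves C1 and C2 in the second product, where C2-C1 rises to a double bond and the furan stays attached to C2. So five atoms are the ones to watch: H2, C2, C1, S9 and O8.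

Two conventions go up on the board next. Energies are given in electronic energy at B3LYP-D3(BJ)/def2-SVP in the gas phase, unless something else is named, and a barrier is counted from the minimum at the reactant end of the path. Also, the bond orders are of Wiberg's kind, in the IAO basis and the charges are IAO charges.

In the calculation we start with H2, O8 and S9: at 3% of the stretch of the path in which the bonds change the electronic energy at B3LYP-D3(BJ)/def2-SVP in the gas phase is 4.7 kcal/mol above the minimum at the reactant end of the path, with H2-O8 at 1.84 Å (bond order 0.07), H2-C2 at 1.12 Å (0.84), C1-S9 at 2.00 Å (0.78). Where does the transition state lie on this stretch? The transition state comes at 40% of the stretch of the path in which the bonds change. How far have the bond changes come at that point? Judged by how far the bond changes have come at the transition state, 48% on average (under 40% early, over 60% late), the transition state is central; the per cent of the stretch says where it lies on the way, which is another measure. And how high is it? The climb comes out as a 19.0 kcal/mol barrier in electronic energy above the minimum at the reactant end of the path at B3LYP-D3(BJ)/def2-SVP in the gas phase, beside a 30.1 kcal/mol barrier in electronic energy above the minimum at the reactant end of the path at ωB97M-V/def2-TZVP//B3LYP-D3(BJ)/def2-SVP in the gas phase. In the calculation, the path runs in one stage.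

Now the two bonds at H2. Do H2-C2 and H2-O8 change one after the other, or side by side? Along the path H2-C2 and H2-O8 change together. At the transition state itself, H2-C2 and H2-O8 are about equally far along at the transition state. Along the same stretch, H2-C2 reaches half of its change at 39% of the stretch of the path in which the bonds change, and H2-O8 reaches half of its change at 40% of that stretch. What about the third bond, C1-S9? C1-S9 reaches half of its change at 44% of that stretch.

Next come H2, C1 and S9 once more: at 74% of the stretch of the path in which the bonds change the electronic energy at B3LYP-D3(BJ)/def2-SVP in the gas phase is 6.7 kcal/mol above the minimum at the reactant end of the path, with H2-O8 at 0.99 Å (bond order 0.78), H2-C2 at 1.86 Å (0.08), C1-S9 at 2.57 Å (0.17). At 74% of that stretch the path is not yet at its end: the energy there lies 8.3 kcal/mol above the minimum at the product end of the path. Over the whole step the calculation gives a reaction energy of -1.6 kcal/mol in electronic energy between the minima at the two ends of the path at B3LYP-D3(BJ)/def2-SVP in the gas phase. A basis as small as def2-SVP describes oxidised sulfur poorly. This step's reaction energy is better taken from ωB97M-V/def2-TZVP, which on the same geometries gives +8.6 kcal/mol. In electronic energy the step is therefore uphill, not downhill.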